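`Br[C:1]#[N+:8][O-:2].O=C1C=CC(=O)[CH:3]=[C:7]1F`

Bromine on C1, fluorine on C7 and a hydrogen on C3 are the groups at the reacting atoms in `Br[C:1]#[N+:8][O-:2].O=C1C=CC(=O)[CH:3]=[C:7]1F>>O=C1C=CC(=O)[C@@H:3]2[C:1](Br)=[N:8][O:2][C@:7]12F`. The step drawn here, read from left to right, is a 1,3-dipolar cycloaddition of a nitrile oxide to an alkene. The bromine-bearing molecule is a bromo nitrile oxide: C1 is triply bonded to N8, which bears a formal positive charge, and N8 carries O2, which bears a formal negative charge. Its partner is a fluoroquinone, a six-membered carbon ring with two carbonyl groups and two carbon-carbon double bonds, of which C3-C7 is the one that reacts. C7 is bonded to one carbonyl carbon, and C3 to the other. The product side holds a single fused bicyclic molecule. C1-C3 is a new bond, and O2-C7 is a new bond. The drawing shows no bond gone entirely. C3-C7 drops to a single bond, C1-N8 drops to a double bond, and the formal charges on N8 and O2 are gone. The new five-membered ring runs through C1, N8, O2, C7 and C3, and it shares C3-C7 with the six-membered ring. C7 now carries fluorine, O2, C3 and a carbonyl carbon, and both C3 and C7 are drawn as stereocentres. Reaction energies are differences between the separate, relaxed molecules of the two sides; both levels are run on one set of geometries, from B3LYP-D3(BJ)/def2-SVP; the comparison is of electronic energies in the gas phase. At B3LYP/def2-SVP this step's reaction energy is -38.0 kcal/mol; at B3LYP-D3(BJ)/def2-SVP it is -45.2 kcal/mol; the shift is -7.2 kcal/mol. For this class (1,539 counted steps), the median shift is -7.3 kcal/mol and eight of ten fall between -8.8 kcal/mol and -5.9 kcal/mol; this step is among those counted and lies inside that span. For a further step in this class, the estimate of the reaction energy at B3LYP-D3(BJ)/def2-SVP is the value at B3LYP/def2-SVP less 7.3 kcal/mol; 1.5 kcal/mol is the margin (how far that span reaches from its median); that margin is on the change of level alone. For this step the rule yields -38.0 kcal/mol less 7.3 kcal/mol, that is -45.3 kcal/mol, where B3LYP-D3(BJ)/def2-SVP gives -45.2 kcal/mol, 0.1 kcal/mol away, inside the margin. This step's reaction energy is better taken from ωB97M-V/def2-TZVP, which on the same geometries gives -53.9 kcal/mol.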